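How high is the barrier of the step `C[C:6](O)=[O:8].[H]/N=[C:1](/N)[N:5](N)N>>[H]/N=[C:1](/N)[O:8][C:6](C)(O)[N:5](N)N`, and how far have the changing bonds come at its transition state?

What the forecaster could see were the structures, the bonds that change, the level and the medium, and it could see no number of the calculation. Partner A is `C[C:6](=[O:8])O`, which bears C6 and O8, and partner B is `[H]/N=[C:1](/N)[N:5](N)N`, which bears C1 and N5. Partner A enters with C6 joined to a methyl group, a hydroxyl group and O8. Partner B enters with C1 joined to two further nitrogens besides N5, and N5 itself carries two amino groups. In the product `[H]/N=[C:1](/N)[O:8][C:6](C)(O)[N:5](N)N`, C6 carries the methyl group, the hydroxyl group, O8 and N5, and O8 is also joined to C1. Two bonds form, C6-N5 and O8-C1, while N5-C1 breaks and C6-O8 drops to a single bond. The reacting atoms C1, N5, C6 and O8 form a ring of four atoms at the transition state.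

The forecaster reasoned that this four-centre exchange would be costly. It expected a double bond to be given up and a bond to C1 to be broken. It expected the new bonds to have to form through a small ring with poor overlap. It reasoned that the step should be uphill overall because the product would give up stabilisation present in both partners. The forecaster concluded that an uphill exchange should place the transition state toward the product side. It expected N5-C1 to be well stretched at that point and C6-N5 to be fairly short. The forecaster concluded with a figure for the barrier, a length for each of these two bonds and a late transition state.

Now to the calculation. The level is ωB97M-V/def2-TZVP//B3LYP-D3(BJ)/def2-SVP in the gas phase and the energies are given in electronic energy, unless something else is named; a barrier is counted from the separated molecules. On the height of the step, the barrier in electronic energy above the separated molecules in the gas phase, always with the saddle point and the minima on both sides as optimised at B3LYP-D3(BJ)/def2-SVP, comes to 45.9 kcal/mol at B3LYP-D3(BJ)/def2-SVP, 50.7 kcal/mol at M06-2X/def2-TZVP and 49.8 kcal/mol at ωB97M-V/def2-TZVP. The blind forecast of 42.0 kcal/mol for the barrier in electronic energy above the separated molecules at ωB97M-V/def2-TZVP//B3LYP-D3(BJ)/def2-SVP in the gas phase came out 7.8 kcal/mol too low.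

How does this climb divide between the two partners? The 32.7 kcal/mol of electronic energy to distort partner A, the 43.8 kcal/mol of electronic energy to distort partner B and the electronic interaction energy of -30.6 kcal/mol between them add up to the barrier of 45.9 kcal/mol in electronic energy above the separated molecules at B3LYP-D3(BJ)/def2-SVP in the gas phase. The electronic distortion energy of partner B at B3LYP-D3(BJ)/def2-SVP in the gas phase, 43.8 kcal/mol, is larger than that of partner A, 32.7 kcal/mol. The frontier orbitals come next: partner B has the HOMO of partner B at -5.8 eV at B3LYP-D3(BJ)/def2-SVP, and partner A has the LUMO of partner A at 0.2 eV at B3LYP-D3(BJ)/def2-SVP. The gap from the HOMO of partner B to the LUMO of partner A at B3LYP-D3(BJ)/def2-SVP, 6.0 eV, is smaller than the gap from the HOMO of partner A to the LUMO of partner B at B3LYP-D3(BJ)/def2-SVP, 8.5 eV.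

What does the saddle point look like? The optimised structure has a C6-N5 distance of 1.64 Å at the transition state, and the path ends with a C6-N5 distance of 1.45 Å at the product end of the path. The blind forecast of 1.95 Å for C6-N5 at the transition state came out 0.31 Å too long. The path opens with an N5-C1 distance of 1.41 Å at the reactant end of the path, and the saddle point has an N5-C1 distance of 1.80 Å at the transition state. The forecast of 1.75 Å for N5-C1 came out 0.05 Å too short, which counts as a hit. The same structure holds an O8-C1 distance of 1.91 Å, and the path closes with an O8-C1 distance of 1.36 Å at the product end of the path.

How do the bonds stand in electronic terms at this point? Bond orders are Wiberg bond orders in the IAO basis and charges are IAO charges, at B3LYP-D3(BJ)/def2-SVP. The saddle point carries a C6-N5 bond order of 0.71 at the transition state, an O8-C1 bond order of 0.35 and an N5-C1 bond order of 0.51. Beside these stands a C6-O8 bond order of 1.19. How much charge passes between the partners? In the calculation, partner A has taken up 0.30 e of charge at the transition state, and partner B has given up 0.30 e of charge at the transition state. On the atom O8 the figures are -0.46 e on O8 at the reactant end of the path and -0.60 e on O8 at the transition state.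

What remains is the position of the transition state on the path. Along the path the bonds change in one stage. C6-N5 has made 71% of its change in bond order at the transition state, while O8-C1 has made 34% of its change in bond order. At the transition state, C6-N5 is further along than O8-C1. N5-C1 has made 52% of its change in bond order at the transition state. On average the three forming and breaking bonds stand at 52% of their change in bond order. The blind forecast that the transition state would be late does not hold: this is a central transition state.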